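`CC[C@@]1(C)C[C@@H:2]2[CH:1]=[N:8][C@@:5]1(C)[N:4]=[N:9]2`

On the drawing, C5 carries a methyl group and C2 carries one hydrogen: `CC[C@@]1(C)C[C@@H:2]2[CH:1]=[N:8][C@@:5]1(C)[N:4]=[N:9]2>>CC[C@@]1(C)C[CH:2]=[CH:1][N:8]=[C:5]1C.[N:9]#[N:4]`. The step drawn here, read from left to right, is a retro-Diels-Alder loss of dinitrogen from the bicyclic adduct of an azine and an alkene.

Reading this like any scheme, I start with the two carbons that hold the nitrogen pair. C5 has no hydrogen: its four bonds go to the methyl group, to N4, to N8 and to a neighbouring ring carbon. That neighbour has no label and carries a methyl group and an ethyl group, so it is quaternary and has no hydrogen either. C2 has its one hydrogen, and its other bonds go to N9, to C1 and to a methylene group. The methylene group links C2 to the quaternary carbon. C1 carries one hydrogen and is double-bonded to N8. N4, N8 and N9 carry no groups at all.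

The reactant is a cage with C2 and C5 as its bridgeheads. Three bridges of two atoms each join them: N4 and N9; C1 and N8; and the methylene group with the quaternary carbon.

Now the changes. Two bonds break, C5-N4 and N9-C2, and the bridge of N4 and N9 leaves as dinitrogen, `[N:9]#[N:4]`. In that fragment N4-N9 rises to a triple bond. No bond forms between atoms that were unbonded in the reactant. The remaining two bridges stay, and they make up the six-membered ring of the organic product, `CC[C@@]1(C)C[CH:2]=[CH:1][N:8]=[C:5]1C`. Its ring runs through C2, C1, N8, C5, the quaternary carbon and the methylene group, with N8 as its one nitrogen.

Inside that ring the bonds are redrawn. C5-N8 rises to a double bond. C2-C1 rises to a double bond as well. C1-N8 drops to a single bond. No hydrogen moves: C1 and C2 each have their one hydrogen on both sides of the arrow, and the methyl group stays on C5. The ethyl and methyl groups on the quaternary carbon are untouched, and that carbon is the one stereocentre drawn in the product. C2 and C5 are drawn with a set configuration in the reactant and carry none in the product.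

Energies are electronic, at B3LYP-D3(BJ)/def2-SVP in the gas phase, counted from the minimum at the reactant end of the path; how far a bond has come means the share made of its change in Wiberg bond order between the path's two ends. 6.9 kcal/mol is the barrier, -34.9 kcal/mol the reaction energy. The saddle point in numbers: C5-N4 1.81 Å (bond order 0.58) and N9-C2 1.83 Å (bond order 0.57). The 376 steps of its class, computed alike, have a median of 39% for how far the two breaking bonds have come at the saddle point, and eight of ten lie between 36% and 42%; here it is 38% on the mean: this step lies inside that span. Up to a reaction energy of -35.3 kcal/mol, their median, these steps make up the more downhill half, with saddle points at a median of 38%; the other half at 39%: within a point of each other: in this class the two halves do not part; this step is of the less downhill half. Taken class by class, 167 classes computed alike: the classes' saddle points lie at a median of 26% in the third with the most downhill median reaction energies (-107.9 kcal/mol to -35.0 kcal/mol), 39% in the middle third, 51% in the third at the uphill end (-7.8 kcal/mol to +38.4 kcal/mol); this step's class, at -35.3 kcal/mol, belongs to the first third; for related steps textbooks know this direction, the more downhill the earlier the saddle point, as the Hammond postulate. Eight of ten or more of the steps of this step's class keep within 3 points of its median; allow for as much on a next step of the class.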